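Student: What happens to this bicyclic lactone, and what should I allow for when I carry its barrier over to a next step of the same class?

Tutor: Start from the groups at the reacting atoms in `COC(=O)[C@@]1(F)C[C@H:3]2[CH:6]=[CH:8][C@@H:7]1[C:2](=O)[O:1]2>>O=[C:2]=[O:1].COC(=O)[C@@]1(F)C[CH:3]=[CH:6][CH:8]=[CH:7]1`. C7 bears one hydrogen and is bonded to the carbonyl carbon C2, to the alkene carbon C8, and to a quaternary carbon that carries fluorine and the methyl ester group. C3 bears one hydrogen and is bonded to the lactone oxygen O1, to the alkene carbon C6 and to a methylene group. The step drawn here, read from left to right, is a retro-Diels-Alder loss of carbon dioxide from the bicyclic adduct of a 2-pyrone and an alkene. Two bonds break: C7-C2 and C3-O1. The bridge made of C2 and O1 leaves as carbon dioxide, and O1-C2 rises to a double bond. What stays behind is a six-membered carbocycle with two double bonds in the ring. C7-C8 and C6-C3 each rise to a double bond, and C8-C6 drops to a single bond, which leaves C3 and C7 as alkene carbons with one hydrogen each.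

Electronic energies in the gas phase, barriers from the reactant at its lowest located minimum; both levels on geometries from B3LYP-D3(BJ)/def2-SVP. This step's barrier reads 30.8 kcal/mol at B3LYP/def2-SVP and 30.6 kcal/mol at B3LYP-D3(BJ)/def2-SVP, a move by -0.2 kcal/mol. Among the 244 steps of its class computed alike the median move is -0.3 kcal/mol; between -0.7 kcal/mol and +0.2 kcal/mol lie eight of ten: this step lies inside that span. In the median the class hardly moves, by -0.3 kcal/mol: what matters is the allowance; what carries over to a next step computed alike is the barrier at B3LYP/def2-SVP plus the class's median, with an allowance of 0.5 kcal/mol, as an estimate of the barrier at B3LYP-D3(BJ)/def2-SVP: the sum lay that near in eight of ten or more of the steps counted. On this step itself the barrier at B3LYP/def2-SVP lies 0.2 kcal/mol from the one at B3LYP-D3(BJ)/def2-SVP; the median added brings it to 30.5 kcal/mol, 0.1 kcal/mol away: within the allowance. None of the 244 steps counted is this step.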